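The groups on the reacting atoms can be read off the drawn step `O=[N+]([O-])/[CH:8]=[CH:3]/[CH:5]=[CH2:1].CC(=O)/[CH:9]=[CH:7]/C(F)(F)F>>CC(=O)[C@H:9]1[CH2:1][CH:5]=[CH:3][C@@H:8]([N+](=O)[O-])[C@@H:7]1C(F)(F)F`: C8 carries a nitro group and C1 is a bare methylene end of the same chain, while in the other molecule C9 carries an acetyl group and C7 a trifluoromethyl group. The new bonds C1-C9 and C8-C7 form and close a six-membered ring, C5-C3 rises to a double bond, and C1-C5, C3-C8 and C9-C7 each drop to a single bond. The step drawn here, read from left to right, is a Diels-Alder reaction.

The forecaster reasoned that the nitro group on one side and the acetyl and trifluoromethyl groups on the other would leave both partners electron-poor. The forecaster expected that pairing to lack a donor-acceptor match, so the barrier should be raised. The forecaster thought that repulsion between the nitro group on C8 and the trifluoromethyl group on C7 would add to the barrier. The forecaster reasoned that trading two pi bonds for two sigma bonds would make the reaction energy strongly negative. The forecaster expected the adjacent nitro and trifluoromethyl groups and the lost conjugation of the nitro and acetyl groups to trim that gain.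

Unless something else is named, an energy here is an electronic energy at ωB97M-V/def2-TZVP on geometries from B3LYP-D3(BJ)/def2-SVP in the gas phase and a barrier is counted from the separated molecules. The transition state, a ring of six reacting atoms in an endo arrangement with the acetyl carbonyl group s-cis to the C9-C7 double bond, comes with a barrier that comes to 16.6 kcal/mol in electronic energy above the separated molecules at ωB97M-V/def2-TZVP//B3LYP-D3(BJ)/def2-SVP in the gas phase. The blind forecast of 24.0 kcal/mol for the barrier in electronic energy above the separated molecules at ωB97M-V/def2-TZVP//B3LYP-D3(BJ)/def2-SVP in the gas phase turned out 7.4 kcal/mol too high.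

Zero-point energy is the energy of vibration that every molecule keeps even in its lowest vibrational state. Adding that term gives a barrier that comes to 18.2 kcal/mol in electronic energy with zero-point energy above the separated molecules at ωB97M-V/def2-TZVP//B3LYP-D3(BJ)/def2-SVP in the gas phase. At the geometry's own level, going from electronic energy to electronic energy with zero-point energy at B3LYP-D3(BJ)/def2-SVP in the gas phase raises the barrier, counted from the separated molecules, by 1.6 kcal/mol. The next kind of energy, enthalpy, gives a barrier that comes to 17.4 kcal/mol in enthalpy above the separated molecules at ωB97M-V/def2-TZVP//B3LYP-D3(BJ)/def2-SVP in the gas phase. On the same comparison, going from electronic energy to enthalpy at B3LYP-D3(BJ)/def2-SVP in the gas phase moves the barrier, counted from the separated molecules, by 0.8 kcal/mol: the two values count as about the same. Free energy brings a new scale, with a barrier that comes to 32.6 kcal/mol in free energy (harmonic, 1 atm) above the separated molecules at ωB97M-V/def2-TZVP//B3LYP-D3(BJ)/def2-SVP in the gas phase. Going from electronic energy to free energy (harmonic, 1 atm) at B3LYP-D3(BJ)/def2-SVP in the gas phase raises the barrier, counted from the separated molecules, by 16.0 kcal/mol. The treatment of the low modes gives a barrier that comes to 33.2 kcal/mol in free energy (low modes after Grimme, 1 atm) above the separated molecules at ωB97M-V/def2-TZVP//B3LYP-D3(BJ)/def2-SVP in the gas phase. The other standard state gives a barrier that comes to 30.7 kcal/mol in free energy (harmonic, 1 M) above the separated molecules at ωB97M-V/def2-TZVP//B3LYP-D3(BJ)/def2-SVP in the gas phase, and with the low modes treated as before it gives a barrier that comes to 31.3 kcal/mol in free energy (low modes after Grimme, 1 M) above the separated molecules at ωB97M-V/def2-TZVP//B3LYP-D3(BJ)/def2-SVP in the gas phase.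

Turning to the method, level after level on the same structures (the saddle point and the minima on both sides, from B3LYP-D3(BJ)/def2-SVP), the barrier in electronic energy above the separated molecules in the gas phase reads 9.0 kcal/mol at B3LYP-D3(BJ)/def2-SVP, 12.9 kcal/mol at PBE0-D3(BJ)/def2-TZVP, 16.9 kcal/mol at ωB97X-D/6-311+G(d,p), 19.2 kcal/mol at ωB97X-D/def2-TZVP and 16.6 kcal/mol at ωB97M-V/def2-TZVP. Shift by shift, set against B3LYP-D3(BJ)/def2-SVP, PBE0-D3(BJ)/def2-TZVP//B3LYP-D3(BJ)/def2-SVP raises the barrier, counted from the separated molecules, by 3.9 kcal/mol; both barriers are in electronic energy in the gas phase. In the same comparison, set against B3LYP-D3(BJ)/def2-SVP, ωB97X-D/6-311+G(d,p)//B3LYP-D3(BJ)/def2-SVP raises the barrier, counted from the separated molecules, by 7.9 kcal/mol; both barriers are in electronic energy in the gas phase. Likewise, set against B3LYP-D3(BJ)/def2-SVP, ωB97X-D/def2-TZVP//B3LYP-D3(BJ)/def2-SVP raises the barrier, counted from the separated molecules, by 10.2 kcal/mol; both barriers are in electronic energy in the gas phase.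

The step ends with a reaction energy of -39.5 kcal/mol in electronic energy between the minima at the two ends of the path at ωB97M-V/def2-TZVP//B3LYP-D3(BJ)/def2-SVP in the gas phase. The same minima show a reaction energy of -35.4 kcal/mol in electronic energy between the minima at the two ends of the path at B3LYP-D3(BJ)/def2-SVP in the gas phase. The separated partners and the product have a reaction energy of -47.3 kcal/mol in electronic energy between the separate, relaxed molecules of the two sides at ωB97M-V/def2-TZVP//B3LYP-D3(BJ)/def2-SVP in the gas phase. The blind forecast of -33.0 kcal/mol for the reaction energy in electronic energy between the separate, relaxed molecules of the two sides at ωB97M-V/def2-TZVP//B3LYP-D3(BJ)/def2-SVP in the gas phase turned out 14.3 kcal/mol too high.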